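Which groups sit on the reacting atoms? The drawing gives them: `CC[C@@H:3](CC#N)[C:5](=O)[CH:4]=[N+:8]=[N-:1]>>CC[C@@H:3](CC#N)[CH:4]=[C:5]=O.[N:8]#[N:1]`.

C5 is a carbonyl carbon with two carbon neighbours. On one side lies C3, a stereocentre that carries a hydrogen, an ethyl group and a cyanomethyl group. On the other side lies C4, a carbon with one hydrogen, and C4 is the carbon end of the diazo group. In that group N8 is drawn with the positive formal charge and the terminal N1 with the negative one. The carbonyl oxygen on C5 carries no label. The cyano group is attached through a methylene carbon to C3 and takes no part in the bonds that change.

What has to change to get from the left of the arrow to the right? One molecule stands on the left and two stand on the right. Two bonds break, C3-C5 and C4-N8, and one forms, C3-C4. The pair N8 and N1 leaves as a molecule of nitrogen, and N8-N1, a double bond as drawn on the left, is a triple bond in that molecule. C5-C4 rises to a double bond.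

What stays in place? C3 keeps its hydrogen, its ethyl group and its cyanomethyl group, and it changes only the carbon that it is bonded to in the chain. C4 keeps its hydrogen, and C5 keeps its oxygen. In the product C4 stands between C3 and C5, and C5 is the central carbon of the ketene, doubly bonded to both C4 and oxygen.

How high is the saddle point that links these two sides?

Each number in a solvent rests on single points at the gas-phase geometries, in electronic energy at B3LYP-D3(BJ)/def2-SVP, and is set against the gas phase; the barrier is counted from the minimum at the reactant end of the path; up to 0.5 kcal/mol counts as about the same. The path from the diazo ketone to the ketene and nitrogen has a barrier of 47.6 kcal/mol in the gas phase.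

Acetonitrile raises the barrier by 0.1 kcal/mol in the conductor-like model and raises it by 0.7 kcal/mol in SMD: the first counts as about the same as in the gas phase. Toluene leaves the barrier unchanged to the tenth of a kcal/mol in the conductor-like model and raises it by 1.0 kcal/mol in SMD: the first counts as about the same as in the gas phase. Between the two solvents in the conductor-like model the barrier differs by 0.1 kcal/mol, which counts as about the same.

Charges are IAO charges. The labelled atoms are C3, C4 and C5 of the carbon chain and N8 and N1 of the diazo group: at them C3-C4 forms, C3-C5 and C4-N8 break, C5-C4 rises to a double bond and N8-N1 ends as a triple bond. The labelled atoms bear 0.37 e less charge, whatever its sign, at the transition state than at the reactant end of the path. Take 100 steps computed alike whose labelled atoms bear over 0.10 e less charge, signs aside, at the transition state: acetonitrile in the conductor-like model lowers the barrier in 31 of them, leaves it about the same in 36 and raises it in 33; this step is among the 36 with about the same barrier; in SMD acetonitrile raises this step's barrier. This step's gas-phase barrier is better taken from ωB97M-V/def2-TZVP, which on the same geometries gives 37.6 kcal/mol.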